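Notes to self on a nitrile oxide plus alkene ring closure. The forecaster could see the drawn structures, the list of bonds that change, the level and the medium. It could see no energy, no length and no bond order from the calculation. The whole reaction is `C[C:3]#[N+:9][O-:1].COC[CH:8]=[CH2:2]>>COC[C@@H:8]1[C:3](C)=[N:9][O:1][CH2:2]1`. For the names, partner A is `C[C:3]#[N+:9][O-:1]`, which bears O1, C3 and N9, and partner B is `[CH2:2]=[CH:8]COC`, which bears C2 and C8.

What the drawings alone tell: C3-C8 forms and O1-C2 forms, and these two new bonds close a ring of five atoms in the product, made of O1, C2, C8, C3 and N9. C8 is the alkene carbon that carries the methoxymethyl group, and C2 is the methylene end. C3 carries a methyl group. The bond C8-C2 drops to a single bond, and the product keeps a double bond between C3 and N9 where the reactant is drawn with a triple one.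

Now the forecast, retold briefly. The forecaster reasoned that the methoxymethyl group would neither help nor hurt the alkene much, so the barrier should sit close to that of a plain terminal alkene. It thought that the methyl group on the dipole carbon would push the barrier up slightly. It reasoned that counting from the complex of the two molecules would add a bit on top. On the geometry, the forecaster expected the carbon-carbon contact to be the shorter of the two forming bonds and the carbon-oxygen contact the longer one. The forecaster argued that the dipole carbon should be the more reactive end. The forecaster concluded that the saddle point should come early, since it expected both distances to stand beyond their final values and the reaction to release a lot of energy.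

On to the computed geometry, bond by bond. The optimised saddle point has C3-C8 at 2.21 Å at the transition state, against C3-C8 at 1.52 Å at the product end of the path. The blind forecast of 2.20 Å for C3-C8 at the transition state is 0.01 Å shorter than the calculated value and counts as a hit. The other new bond appears as O1-C2 at 2.26 Å, and it ends as O1-C2 at 1.44 Å at the product end of the path. For that carbon-oxygen distance, the blind forecast of 2.40 Å for O1-C2 at the transition state is 0.14 Å longer than the calculated value and counts as a hit.

Next question: how far along are the bonds at the saddle point? A convention to fix for later reading: charges are IAO charges and bond orders are Wiberg bond orders in the IAO basis, at B3LYP-D3(BJ)/def2-SVP. In those terms C3-C8 stands at 31% of its change in bond order at the transition state, and O1-C2 stands at 27% of its change in bond order. On average the two forming bonds stand at 29% of their change in bond order. The bonds inside the partners show up as C3-N9 with a bond order of 2.11, C8-C2 with a bond order of 1.63 and N9-O1 with a bond order of 1.39. Concerning where the saddle point lies on the path, the blind forecast that the transition state would be early holds: the saddle point is early.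

Energies come at the end of these notes. Convention again: unless something else is named, an energy here is an electronic energy at ωB97M-V/def2-TZVP on geometries from B3LYP-D3(BJ)/def2-SVP in the gas phase, and a barrier is counted from the complex of the two partners. The calculation finds a reaction energy in electronic energy between the minima at the two ends of the path at ωB97M-V/def2-TZVP//B3LYP-D3(BJ)/def2-SVP in the gas phase that comes to -42.4 kcal/mol. How high is the climb, and how does it depend on the functional? With the other functionals there is a barrier of 18.2 kcal/mol in electronic energy above the complex of the two partners at B3LYP-D3(BJ)/def2-TZVP//B3LYP-D3(BJ)/def2-SVP in the gas phase. Then there is a barrier of 21.5 kcal/mol in electronic energy above the complex of the two partners at ωB97X-D/def2-TZVP//B3LYP-D3(BJ)/def2-SVP in the gas phase. The reference value for these notes is a barrier of 20.0 kcal/mol in electronic energy above the complex of the two partners at ωB97M-V/def2-TZVP//B3LYP-D3(BJ)/def2-SVP in the gas phase. As to the height, the blind forecast of 13.5 kcal/mol for the barrier in electronic energy above the complex of the two partners at ωB97M-V/def2-TZVP//B3LYP-D3(BJ)/def2-SVP in the gas phase lies 6.5 kcal/mol under the calculated value.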